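`Br/[CH:2]=[CH:5]/[CH:3]=[CH2:8].O=C/[CH:7]=[CH:1]/C(F)(F)F`

Both reactions start from the same diene, `[CH2:8]=[CH:3]/[CH:5]=[CH:2]/Br`, with a bromine on its end carbon C2 and a plain methylene end at C8. The other partner carries an aldehyde group on C7 and, on C1, the group that varies: a trifluoromethyl group in `O=C/[CH:7]=[CH:1]/C(F)(F)F`, a chloro group in `O=C/[CH:7]=[CH:1]/Cl`. Two bonds form in the step, C8-C7 and C2-C1, and a ring of six atoms closes. As drawn, C3-C5 rises to a double bond, while C8-C3, C5-C2 and C7-C1 each drop to a single bond. The swap sits directly on C1, an atom that gains a bond, and that new bond runs to C2, the carbon holding the bromine. C7 and C8, at the other new bond, carry the same groups in both members.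

What does the swap do to the barrier? Does it touch only the bond at C1, or C8-C7 as well? And where does each reaction end up?

What follows is electronic energy at ωB97M-V/def2-TZVP on geometries from B3LYP-D3(BJ)/def2-SVP in the gas phase wherever nothing else is named, with each barrier counted from the separated molecules. In the calculation, going from the trifluoromethyl member to the chloro member raises the barrier in electronic energy above the separated molecules at ωB97M-V/def2-TZVP//B3LYP-D3(BJ)/def2-SVP in the gas phase by 1.8 kcal/mol, from 16.5 kcal/mol to 18.3 kcal/mol.

Now to the transition states. The swap was made at C1, and C1 is one end of C2-C1. The bond to open with is C2-C1. C2-C1 at the transition state of the chloro member, 2.16 Å, is shorter than that bond at the transition state of the trifluoromethyl member, 2.22 Å.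

How do the two new bonds compare inside each member? C8-C7 at the transition state of the trifluoromethyl member, 2.31 Å, is longer than C2-C1, 2.22 Å, and C2-C1 at the transition state of the chloro member, 2.16 Å, is shorter than C8-C7, 2.32 Å.

How far have the bonds come, and how evenly? The bond orders are of Wiberg's kind, in the IAO basis, at B3LYP-D3(BJ)/def2-SVP. Across the pair, the two members are about the same in the C8-C7 distance, the mean share of their change in bond order that the two forming bonds have made and the synchronicity, all at the transition state. Along the path, the transition state is early in both members.

Where does the step finish, once the ring is closed and the products have relaxed? The reaction energy in electronic energy between the separate, relaxed molecules of the two sides at ωB97M-V/def2-TZVP//B3LYP-D3(BJ)/def2-SVP in the gas phase for the chloro member, -46.0 kcal/mol, is higher than that for the trifluoromethyl member, -47.1 kcal/mol.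

The pair of barriers can be read once again at the level of the geometries, where the barrier in electronic energy above the separated molecules at B3LYP-D3(BJ)/def2-SVP in the gas phase for the trifluoromethyl member, 8.8 kcal/mol, is lower than that for the chloro member, 11.5 kcal/mol.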